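The bonds to be made and broken in `O=[C:5]=[C:9](C1CCC1)/[CH:3]=[CH:8]\[CH:1]=[CH2:6]>>O=[C:5]1[CH2:6][CH:1]=[CH:8][CH:3]=[C:9]1C1CCC1` are these: C5-C6 has to be made, no bond has to be broken outright, and C5-C9, C3-C8 and C1-C6 each have to give up a double bond while C9-C3 and C8-C1 each take one up.

As drawn, from left to right, this step is a six-electron ring closure of a dienylketene to a cyclohexa-2,4-dienone.

The reactant is an open chain of six carbons running C5, C9, C3, C8, C1, C6, with oxygen doubly bonded to C5. C5 is the central carbon of the ketene unit: it carries the oxygen and C9, and it bears no hydrogen. C9, the other ketene carbon, carries the cyclobutyl group and is joined to C3 by a single bond. C3 and C8 share a double bond, drawn cis, with C9 and C1 on the same side of it. C8 is joined to C1 by a single bond, and C1 and C6 share the terminal double bond. C3, C8 and C1 each bear one hydrogen, and C6 is a methylene end with two. The two ends of the chain are C5 and C6, and these are the atoms that the new bond joins. Every hydrogen stays on its carbon, the carbon-oxygen double bond stands on both sides of the arrow, and the cyclobutyl group has none of its bonds among those that change.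

New in `O=[C:5]1[CH2:6][CH:1]=[CH:8][CH:3]=[C:9]1C1CCC1` is a six-membered carbon ring closed by C5-C6: C5 is now a ring carbonyl carbon, C6 a ring methylene between the carbonyl and C1, and the ring's two carbon-carbon double bonds are C9-C3 and C8-C1, with the cyclobutyl group on C9, next to the carbonyl.

On geometries from B3LYP-D3(BJ)/def2-SVP throughout: electronic energies in the gas phase, with barriers from the reactant at its lowest located minimum. -0.6 kcal/mol: by so much this step's barrier moves from M06-2X/def2-TZVP, 12.9 kcal/mol, to ωB97M-V/def2-TZVP, 12.3 kcal/mol. Of its class 63 steps are computed alike: for them that move has a median of -0.7 kcal/mol, and eight of ten lie between -1.1 kcal/mol and -0.5 kcal/mol: this step lies inside that span. In eight of ten or more of these steps the class's median, added to the barrier at M06-2X/def2-TZVP, gave the barrier at ωB97M-V/def2-TZVP to within 0.4 kcal/mol: on a next step of the class computed alike allow for that much. Held against this step: the sum, 12.2 kcal/mol, lies 0.1 kcal/mol from the barrier at ωB97M-V/def2-TZVP, 12.3 kcal/mol: inside the allowance.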